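Look at the drawing with me, and start with the groups on the reacting atoms: `CO[C:8]([C:1](C)=[CH2:3])=[CH2:2].c1coc([CH:6]=[O:7])n1>>CO[C:8]1=[C:1](C)[CH2:3][O:7][C@H:6](c2ncco2)[CH2:2]1`. C8 carries a methoxy group, C1 carries a methyl group, and C2 and C3 are the two methylene ends. On the other partner, C6 is an aldehyde carbon, doubly bonded to O7 and attached to a five-membered ring that holds one oxygen and one nitrogen. What has to happen? Two bonds form, C2-C6 and C3-O7, and the drawn product closes a six-membered ring. C8-C1 rises to a double bond, while C2-C8, C1-C3 and C6-O7 each drop to a single bond.

As drawn, from left to right, this step is a hetero-Diels-Alder reaction of a diene with a heterodienophile.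

You are dealing with one saddle point here. At that saddle point the reacting atoms form a ring of six atoms, and its shape is endo. It was optimised, along with the minima on both sides, at B3LYP-D3(BJ)/def2-SVP, and every other level you meet today is a single point on those geometries. How high is the barrier? How far does the number differ from level to level? What reaction energy stands beside it?

Unless something else is named, barriers are counted from the separated molecules and given in electronic energy, in the gas phase, at B3LYP-D3(BJ)/def2-SVP. Begin at the geometry's own level, where you get a 13.2 kcal/mol barrier above the separated molecules, in electronic energy at B3LYP-D3(BJ)/def2-SVP in the gas phase. Beside it the calculation puts a -25.0 kcal/mol reaction energy between the separate, relaxed molecules of the two sides, in electronic energy at B3LYP-D3(BJ)/def2-SVP in the gas phase.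

What does the dispersion term contribute? At B3LYP-D3(BJ)/def2-SVP, in electronic energy, the D3(BJ) dispersion term lowers the barrier, counted from the separated molecules, by 9.6 kcal/mol. And with that term left out of the level? The calculation finds a 22.8 kcal/mol barrier above the separated molecules, in electronic energy at B3LYP/def2-SVP//B3LYP-D3(BJ)/def2-SVP in the gas phase. The step as a whole comes with a -17.5 kcal/mol reaction energy between the separate, relaxed molecules of the two sides, in electronic energy at B3LYP/def2-SVP//B3LYP-D3(BJ)/def2-SVP in the gas phase.

Now keep that level's functional and change the basis set. You get a 22.1 kcal/mol barrier above the separated molecules, in electronic energy at B3LYP/6-31G(d)//B3LYP-D3(BJ)/def2-SVP in the gas phase. Next to that stands a -17.3 kcal/mol reaction energy between the separate, relaxed molecules of the two sides, in electronic energy at B3LYP/6-31G(d)//B3LYP-D3(BJ)/def2-SVP in the gas phase. Going from B3LYP-D3(BJ)/def2-SVP to B3LYP/6-31G(d)//B3LYP-D3(BJ)/def2-SVP, in electronic energy in the gas phase, raises the barrier, counted from the separated molecules, by 8.9 kcal/mol.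

Turn now to a different level, with its own functional and its own basis set. Here you find a 14.2 kcal/mol barrier above the separated molecules, in electronic energy at PBE0-D3(BJ)/def2-TZVP//B3LYP-D3(BJ)/def2-SVP in the gas phase. For the step as a whole there is a -27.6 kcal/mol reaction energy between the separate, relaxed molecules of the two sides, in electronic energy at PBE0-D3(BJ)/def2-TZVP//B3LYP-D3(BJ)/def2-SVP in the gas phase. Going from B3LYP-D3(BJ)/def2-SVP to PBE0-D3(BJ)/def2-TZVP//B3LYP-D3(BJ)/def2-SVP, in electronic energy in the gas phase, moves the barrier, counted from the separated molecules, by 1.0 kcal/mol: the two values count as about the same.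

Two levels remain. What does the first of them give? It yields an 18.2 kcal/mol barrier above the separated molecules, in electronic energy at ωB97M-V/def2-TZVP//B3LYP-D3(BJ)/def2-SVP in the gas phase. The step comes to a -25.8 kcal/mol reaction energy between the separate, relaxed molecules of the two sides, in electronic energy at ωB97M-V/def2-TZVP//B3LYP-D3(BJ)/def2-SVP in the gas phase. Going from B3LYP-D3(BJ)/def2-SVP to ωB97M-V/def2-TZVP//B3LYP-D3(BJ)/def2-SVP, in electronic energy in the gas phase, raises the barrier, counted from the separated molecules, by 5.0 kcal/mol.

And the final level? Your barrier there is a 17.5 kcal/mol barrier above the separated molecules, in electronic energy at ωB97X-D/6-311+G(d,p)//B3LYP-D3(BJ)/def2-SVP in the gas phase. Alongside it you have a -25.1 kcal/mol reaction energy between the separate, relaxed molecules of the two sides, in electronic energy at ωB97X-D/6-311+G(d,p)//B3LYP-D3(BJ)/def2-SVP in the gas phase. Going from B3LYP-D3(BJ)/def2-SVP to ωB97X-D/6-311+G(d,p)//B3LYP-D3(BJ)/def2-SVP, in electronic energy in the gas phase, raises the barrier, counted from the separated molecules, by 4.3 kcal/mol.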